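`C1CC1[CH2:6][OH:1].CC/[CH:8]=[N:5]/C>>C1CC1[CH:6]=[O:1].CC[CH2:8][NH:5]C`

`C1COC([CH2:6][OH:1])O1.CC/[CH:8]=[N:5]/C>>C1COC([CH:6]=[O:1])O1.CC[CH2:8][NH:5]C`

Read from left to right, both reactions drawn here are of one class: each is an uncatalysed transfer of two hydrogens from an alcohol to an imine.

Common to the cyclopropyl member and the 1,3-dioxolan-2-yl member is the imine `CC/[CH:8]=[N:5]/C`, whose carbon C8 bears an ethyl group and one hydrogen and whose nitrogen N5 bears a methyl group. Also common is the reacting end of the alcohol, a hydroxymethyl group: O1 carries H1, and C6 carries H6 and a second hydrogen that stays in place. In both reactions H6-C8 and H1-N5 form, and H6-C6 and O1-H1 break; C6-O1 rises to a double bond and C8-N5 drops to a single bond. The alcohol is `[OH:1][CH2:6]C1CC1` in the cyclopropyl member and `[OH:1][CH2:6]C1OCCO1` in the 1,3-dioxolan-2-yl member. The one group that is changed stands directly on C6, an atom that gives up its bond to H6. The cyclopropyl group is a three-membered ring of carbon atoms. The 1,3-dioxolan-2-yl group is a five-membered ring of three carbons and two oxygens, bound through the carbon that lies between the two oxygens. The products are the aldehydes `O=CC1CC1` and `O=CC1OCCO1`, respectively, and in both reactions the secondary amine `CCCNC`.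

At 1.0 kcal/mol or less a gap counts as too close to call; both kinds of energy rest on the geometries computed at B3LYP-D3(BJ)/def2-SVP, and the harmonic frequencies are computed there too; both members' barriers are counted from the separated molecules; every barrier below is computed at B3LYP-D3(BJ)/def2-SVP in the gas phase; a zero-point-corrected energy holds the electronic energy and the zero-point energy of the harmonic vibrations. In electronic energy the calculation gives 19.5 kcal/mol for the cyclopropyl member and 18.1 kcal/mol for the 1,3-dioxolan-2-yl member; the gap is 1.4 kcal/mol, and the lower barrier is the 1,3-dioxolan-2-yl member's. The barriers in the zero-point-corrected energy are 17.4 kcal/mol for the cyclopropyl member and 16.6 kcal/mol for the 1,3-dioxolan-2-yl member: 0.8 kcal/mol apart, and so too close to call. The barriers move by -2.1 kcal/mol for the cyclopropyl member and by -1.5 kcal/mol for the 1,3-dioxolan-2-yl member between electronic energy and the zero-point-corrected energy; the gap between the two, counted as the 1,3-dioxolan-2-yl member's barrier less the cyclopropyl member's, changes from -1.4 kcal/mol to -0.8 kcal/mol, by 0.6 kcal/mol. Taking the counted pairs of the class together, 192 pairs of 189 reactions, a barrier's move has a median size of 1.6 kcal/mol, a gap's move one of 0.2 kcal/mol, and eight of ten gaps move by no more than 0.6 kcal/mol; of the 103 pairs with a called gap in electronic energy the order is the same in the zero-point-corrected energy for 94, the other way round for none and too close to call for 9; the class's count takes in this pair too. Turning to a further pair of the class, the gap in the zero-point-corrected energy is usually found within 0.6 kcal/mol of the gap in electronic energy; a single barrier is another matter: its median move, 1.6 kcal/mol, is at least twice the gap's, 0.2 kcal/mol; how true the harmonic treatment is lies outside these numbers. This pair's gap moves by 0.6 kcal/mol, within the allowance of 0.6 kcal/mol; the order of the two is called in electronic energy and too close to call in the zero-point-corrected energy.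

How often such an estimate holds was counted on some computed cases of the class; for further cases it may hold less often.

Outside that comparison, on the same geometries, the more reliable ωB97M-V/def2-TZVP gives electronic barriers of 29.2 kcal/mol for the cyclopropyl member and 28.7 kcal/mol for the 1,3-dioxolan-2-yl member.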